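`C[C:1](C)=[CH2:4].O=[N+]([O-])c1ccc([C:2](=[O:9])[O:8][OH:5])cc1`

Both reactions use the same peroxy acid, `[O:9]=[C:2]([O:8][OH:5])c1ccc([N+](=O)[O-])cc1`. Its O5 carries H5 and is bonded to O8, and both reactions end in the acid `O=C(O)c1ccc([N+](=O)[O-])cc1` and a three-membered ring of C1, C4 and O5. The methyl reaction as drawn is `C[C:1](C)=[CH2:4].O=[N+]([O-])c1ccc([C:2](=[O:9])[O:8][OH:5])cc1>>C[C:1]1(C)[CH2:4][O:5]1.O=[N+]([O-])c1ccc([C:2]([OH:9])=[O:8])cc1`. C4-O5 and C1-O5 form, O5-O8 breaks, O5-H5 breaks and H5-O9 forms, while C4-C1 and C2-O9 drop to single bonds and C2-O8 rises to a double bond.

One group differs. C4 is a methylene end in both alkenes, and C1 carries a methyl group in both. The other group on C1 is methyl in `[CH2:4]=[C:1](C)C` and cyano in `[CH2:4]=[C:1](C)C#N`. The change sits directly on C1, an atom that gains a bond to O5. What does it do to the barrier, how do the bonds at the two ends of the double bond respond, and where does the step end?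

Start with the barrier. The level is ωB97M-V/def2-TZVP//B3LYP-D3(BJ)/def2-SVP in the gas phase, the energies are given in electronic energy and a barrier is counted from the separated molecules, unless something else is named. For the two alkenes with this acid, going from the methyl member to the cyano member raises the barrier in electronic energy above the separated molecules at ωB97M-V/def2-TZVP//B3LYP-D3(BJ)/def2-SVP in the gas phase by 8.2 kcal/mol, from 18.2 kcal/mol to 26.4 kcal/mol. The pair has a second set of barriers as well: the barrier in electronic energy above the separated molecules at B3LYP-D3(BJ)/def2-SVP in the gas phase for the methyl member, 7.9 kcal/mol, is lower than that for the cyano member, 14.1 kcal/mol.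

What does each transition state look like? Bond orders are Wiberg bond orders in the IAO basis and charges are IAO charges, at B3LYP-D3(BJ)/def2-SVP. As for the position along the path, the transition state is early in both members.

The group stands on C1. The next bond to ask about is C1-O5, and with it the bonds that carry the oxygen and the hydrogen away from the acid. The two members are about the same in the share of its change in bond order that C1-O5 has made, the share of its change in bond order that H5-O9 has made, the share of its change in bond order that O5-H5 has made, the share of its change in bond order that O5-O8 has made, the charge on O5, the charge on H5, the charge on O8 and the charge on O9, all at the transition state.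

How far has C4-O5 come at the methylene end? The share of its change in bond order that C4-O5 has made at the transition state of the methyl member, 33%, is smaller than that at the transition state of the cyano member, 44%.

How do the bonds stand against each other inside each member? C1-O5 is further along than O5-H5 at the transition state of the methyl member, and at the transition state of the methyl member, H5-O9 is less advanced than O5-O8. C4-O5 is further along than C1-O5 at the transition state of the cyano member, and O5-O8 and C4-O5 are about equally far along at the transition state of the cyano member. For the hydrogen, at the transition state of the cyano member, H5-O9 and O5-H5 are about equally far along.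

What charge sits on the two carbons of the double bond? In the calculation, the charge on C1 at the transition state of the methyl member, 0.14 e, is more positive than that at the transition state of the cyano member, 0.05 e. At the methylene end, the charge on C4 at the transition state of the cyano member, -0.14 e, is more positive than that at the transition state of the methyl member, -0.22 e.

Where does the step end? The reaction energy in electronic energy between the separate, relaxed molecules of the two sides at ωB97M-V/def2-TZVP//B3LYP-D3(BJ)/def2-SVP in the gas phase for the cyano member, -47.7 kcal/mol, is higher than that for the methyl member, -52.5 kcal/mol.

Does the share of change in C4-O5 go along with the barrier in this pair?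

In this pair the lower barrier in electronic energy above the separated molecules at ωB97M-V/def2-TZVP//B3LYP-D3(BJ)/def2-SVP in the gas phase goes with the smaller share of its change in bond order that C4-O5 has made at the transition state.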